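`CC(=O)[N-:1][N+:6](C)=[CH2:7].C1CC1[CH:9]=[CH2:8]`

Two bonds have to be made, C7-C8 and N1-C9, in `CC(=O)[N-:1][N+:6](C)=[CH2:7].C1CC1[CH:9]=[CH2:8]>>CC(=O)[N:1]1[N:6](C)[CH2:7][CH2:8][C@@H:9]1C1CC1`.

As drawn, from left to right, this step is a 1,3-dipolar cycloaddition of an azomethine imine to an alkene.

What does the first molecule bring? In `[CH2:7]=[N+:6](C)[N-:1]C(C)=O` the chain of reacting atoms runs N1, N6, C7. N1 carries the negative charge and an acetyl group. N6 carries the positive charge and a methyl group, and it is double-bonded to C7, a methylene carbon.

What does the second molecule bring? `[CH2:8]=[CH:9]C1CC1` is an alkene whose terminal methylene carbon, C8, is double-bonded to C9. C9 carries one hydrogen and a cyclopropyl group.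

What becomes of the two double bonds? C7-N6 drops to a single bond, and C8-C9 drops to a single bond.

What is new in the product `CC(=O)[N:1]1[C@@H:9](C2CC2)[CH2:8][CH2:7][N:6]1C`? A five-membered ring closes through the new bonds C7-C8 and N1-C9. Both nitrogens are now neutral, C7 and C8 are ring methylene carbons, and C9 is a stereocentre bearing N1, the cyclopropyl group and one hydrogen.

Electronic energies in the gas phase, barriers from the separated molecules; both levels on geometries from B3LYP-D3(BJ)/def2-SVP. This step's barrier is 5.7 kcal/mol at B3LYP-D3(BJ)/def2-SVP and 9.5 kcal/mol at B3LYP-D3(BJ)/def2-TZVP: it moves by +3.8 kcal/mol. The 97 steps of its class computed alike show +4.2 kcal/mol in the median for that change, eight of ten between +3.5 kcal/mol and +5.0 kcal/mol: this step lies inside that span. The barrier at B3LYP-D3(BJ)/def2-TZVP of a next step computed alike is estimated by its barrier at B3LYP-D3(BJ)/def2-SVP with the class's median added, give or take 0.8 kcal/mol: of the steps counted, eight of ten or more bear that out. This step's own barriers, 5.7 kcal/mol at B3LYP-D3(BJ)/def2-SVP and 9.5 kcal/mol at B3LYP-D3(BJ)/def2-TZVP, differ by 3.8 kcal/mol; with the median added the sum reads 9.9 kcal/mol and misses by 0.4 kcal/mol: within the allowance. The 97 steps counted include this step.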